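Both reactions start from the same azomethine ylide, `C=C/[CH:4]=[N+:5](/C)[CH2-:8]`, with a vinyl group on C4, a methyl group on N5 and a methylene end at C8. Its partner is the alkyne `COCC[C:7]#[CH:9]` in the methoxymethyl member and the alkyne `c1coc(C[C:7]#[CH:9])n1` in the oxazol-2-yl member. Drawn in full, the first reaction is `C=C/[CH:4]=[N+:5](/C)[CH2-:8].COCC[C:7]#[CH:9]>>C=C[C@H:4]1[N:5](C)[CH2:8][CH:9]=[C:7]1CCOC`. Two bonds form, C4-C7 and C8-C9, while C4-N5 drops to a single bond and C7-C9 drops to a double bond. The product holds a five-membered ring with one nitrogen. In both alkynes C9 bears hydrogen and C7 bears a methylene. The varied group is attached to that methylene, two bonds from C7.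

The forecaster pictured the ylide as an electron-rich partner that should react fastest with an alkyne whose unoccupied orbital is pulled down in energy. The forecaster judged the ether oxygen too remote for more than a weak inductive pull. The forecaster expected the electron-poor oxazol-2-yl ring to withdraw density from the alkyne and to make it more electrophilic. The forecaster concluded that the oxazol-2-yl member would have the lower barrier. It also expected the methylene to insulate the ring from the alkyne and to limit the gap between the two barriers.

Energies are given in electronic energy at ωB97M-V/def2-TZVP//B3LYP-D3(BJ)/def2-SVP in the gas phase and a barrier is counted from the separated molecules, unless something else is named. The blind forecast that the oxazol-2-yl member would have the lower barrier holds: the barrier in electronic energy above the separated molecules at ωB97M-V/def2-TZVP//B3LYP-D3(BJ)/def2-SVP in the gas phase for the oxazol-2-yl member, -1.7 kcal/mol, is lower than that for the methoxymethyl member, 3.0 kcal/mol. Now the size of the gap. The blind forecast of 1.2 kcal/mol for the gap by which the oxazol-2-yl member would lie below the other, both barriers taken in electronic energy above the separated molecules at ωB97M-V/def2-TZVP//B3LYP-D3(BJ)/def2-SVP in the gas phase, came out 3.5 kcal/mol too small. Between the two members, the barrier in electronic energy above the separated molecules at ωB97M-V/def2-TZVP//B3LYP-D3(BJ)/def2-SVP in the gas phase of the oxazol-2-yl member lies 4.7 kcal/mol below that of the methoxymethyl member.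

The reacting atoms at the transition state form a ring of five atoms in each member. The charges are IAO charges and the bond orders are of Wiberg's kind, in the IAO basis, at B3LYP-D3(BJ)/def2-SVP. For the forming bonds, C8-C9 at the transition state of the methoxymethyl member, 2.31 Å, is shorter than C4-C7, 2.66 Å, and C8-C9 at the transition state of the oxazol-2-yl member, 2.29 Å, is shorter than C4-C7, 2.64 Å. Along the path, the transition state is early in both members. Across the pair, the two members are about the same in the C4-C7 distance, the C8-C9 distance, the charge on C4, the charge on C8 and the charge on C7, all at the transition state. The alkyne terminus C9 comes next: the charge on C9 at the transition state of the methoxymethyl member, -0.27 e, is more negative than that at the transition state of the oxazol-2-yl member, -0.24 e. At the end of the step, with the ring closed, the reaction energy in electronic energy between the separate, relaxed molecules of the two sides at ωB97M-V/def2-TZVP//B3LYP-D3(BJ)/def2-SVP in the gas phase for the methoxymethyl member, -81.1 kcal/mol, is higher than that for the oxazol-2-yl member, -85.0 kcal/mol. Finally, for the barrier once more, the barrier in electronic energy above the separated molecules at B3LYP-D3(BJ)/def2-SVP in the gas phase for the oxazol-2-yl member, -5.6 kcal/mol, is lower than that for the methoxymethyl member, -0.1 kcal/mol.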